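The bonds that have to change in `CC/[C:9](C(=[OH+])[CH:1]=[CH2:5])=[CH:7]\C(F)(F)F>>CC[C:9]1=C(O)[CH+:1][CH2:5][C@H:7]1C(F)(F)F` are C5-C7, which forms, and C5-C1 and C9-C7, each of which drops to a single bond. As drawn, from left to right, this step is a Nazarov cyclisation. The reactant is a cation, a protonated ketone: the carbonyl oxygen carries a hydrogen and the formal positive charge. The carbonyl carbon, which has no label, stands between two alkenyl arms. The arm with C1 is a vinyl group: C1 is bonded to the carbonyl carbon and carries one hydrogen, and C5 is a methylene end with two hydrogens. In the other arm, C9 is bonded to the carbonyl carbon and carries an ethyl group, and its double bond runs to C7. C7 carries one hydrogen and a trifluoromethyl group. The five carbons C5, C1, the carbonyl carbon, C9 and C7 form an open chain, with C5 and C7 at its two ends. Both sides of the reaction hold the same atoms and carry a single positive charge, which makes the step an isomerisation of one cation. The product is a five-membered carbon ring. The new bond C5-C7 closes it. Also new are a hydroxyl group in place of the protonated carbonyl and a ring double bond that joins the carbon bearing this hydroxyl group to C9. C1 now bears one hydrogen and the formal positive charge, C5 is a ring methylene, and C7 is a stereocentre, drawn in one configuration, with its hydrogen and its trifluoromethyl group. C9 keeps its ethyl group. B3LYP-D3(BJ)/def2-SVP, gas phase, for energies, geometries and harmonic frequencies alike; in this class one molecule passes through the saddle point, and both barriers count from the reactant at its lowest located minimum. Added here is the change in zero-point energy, the energy that a molecule's vibrations keep even at absolute zero. 14.2 kcal/mol in electronic energy, 13.5 kcal/mol with zero-point energy: a correction of -0.7 kcal/mol. Over 133 counted reactions of the class: a median of -0.8 kcal/mol, -1.0 kcal/mol to -0.5 kcal/mol for four in five. For a further reaction of the class: its electronic barrier less 0.8 kcal/mol, margin 0.3 kcal/mol: enough in at least four of five counted reactions. 14.2 kcal/mol less 0.8 kcal/mol leaves 13.4 kcal/mol; computed: 13.5 kcal/mol; the gap, 0.1 kcal/mol, lies inside the margin.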